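Bonds to make and break, read straight off `C[c:4]1[n:9][n:2][cH:1][n:10][n:6]1.CC(=O)N(C)[C:7](C)=[CH2:11]>>CC(=O)N(C)[C@:7]1(C)[C@H:1]2[N:2]=[N:9][C@:4](C)([N:6]=[N:10]2)[CH2:11]1`: C4-C11 forms, C1-C7 forms, and no bond breaks. As drawn, from left to right, this step is a Diels-Alder reaction of an azine with an alkene.

The azine is a tetrazine, a six-membered ring of four nitrogens and two carbons, running C4, N9, N2, C1, N10, N6 and back to C4. N9 and N2 link the two carbons on one side, N6 and N10 on the other. C4 carries a methyl group and C1 carries a hydrogen.

The alkene is an enamide, with C7 and C11 joined by the double bond. C11 is a bare methylene end. C7 is the substituted end: it carries a methyl group and an amide nitrogen, and that nitrogen bears a methyl group and an acetyl group.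

The pairing as drawn puts the methylene end C11 on the methyl-bearing ring carbon C4, and the substituted end C7 on the hydrogen-bearing ring carbon C1.

Inside the ring, C4-N6, C4-N9, N10-C1 and N2-C1 each drop to a single bond. N6-N10 and N9-N2 each rise to a double bond. In the alkene, C11-C7 drops to a single bond.

What is new in the product is a bicyclic cage: C1 and C4 are bridgeheads, linked by three bridges of two atoms each, namely N2 with N9, N10 with N6, and C7 with C11. C7 keeps its methyl group and amide nitrogen, C1 its hydrogen, C4 its methyl group, and C11 its two hydrogens. All atoms of both molecules stay in the product, the four ring nitrogens included.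

Electronic energies in the gas phase, barriers from the separated molecules; both levels on geometries from B3LYP-D3(BJ)/def2-SVP. 9.4 kcal/mol at B3LYP-D3(BJ)/def2-SVP, 14.7 kcal/mol at ωB97M-V/def2-TZVP: this step's barrier moves by +5.3 kcal/mol between the two. The class's own record, 221 steps computed alike: a median move of +4.2 kcal/mol, eight of ten from +3.2 kcal/mol to +6.0 kcal/mol: this step lies inside that span. The barrier at B3LYP-D3(BJ)/def2-SVP with the class's median added came within 1.8 kcal/mol of the barrier at ωB97M-V/def2-TZVP in eight of ten or more of these steps: allow for as much on a next step of the class. Held against this step: the sum, 13.6 kcal/mol, lies 1.1 kcal/mol from the barrier at ωB97M-V/def2-TZVP, 14.7 kcal/mol: inside the allowance.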